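`Clc1ccc(-c2noc(-c3ccc4c(c3)[n:3][c:7](-[c:2]3[c:1]([Cl:6])c(Cl)cc[cH:4]3)[n:9]4[CH3:8])n2)cc1`
`Cc1cc(Nc2ncc3c(n2)n(C2CCCCC2)[c:12](=[O:11])[c:19](-[c:14]2[c:15]([Cl:18])ccc[cH:16]2)[c:10]3[CH3:13])ccc1N1CCC(N(C)C)CC1`

The part that moves is a single carbon-carbon bond holding two rings together: C7-C2 in molecule A, `Clc1ccc(-c2noc(-c3ccc4c(c3)[n:3][c:7](-[c:2]3[c:1]([Cl:6])c(Cl)cc[cH:4]3)[n:9]4[CH3:8])n2)cc1`, and C19-C14 in molecule B, `Cc1cc(Nc2ncc3c(n2)n(C2CCCCC2)[c:12](=[O:11])[c:19](-[c:14]2[c:15]([Cl:18])ccc[cH:16]2)[c:10]3[CH3:13])ccc1N1CCC(N(C)C)CC1`. Your question was this: which of the pair is harder to carry round that bond? Each shows a rotation about the bond that joins two aromatic rings, through the flat form. Here is what the drawings share and where they part. In both, one end of the axis sits on a benzene ring carrying chlorine. At the other end, molecule A has a five-membered ring fused to a benzene ring, while molecule B has a six-membered ring fused to a pyrimidine ring. The origin of the geometries and energies is OrbMol v2 (a neural network potential). Begin with the neighbours of the axis in the first drawing. Of the four atoms beside the axis of molecule A, C1 bears a chlorine, C4 bears a hydrogen, N9 bears a methyl group and N3 is bare. The benzene ring there also holds a second chlorine on the carbon beyond C1, out of the way of the turn. Going through the plane brings N9 of molecule A past C4 and N3 past C1. Now follow the motion through its geometry. At the transition state the angle between the two ring planes of molecule A comes to 0°; it is about 65° at the start and about 65° at the end. At the saddle point the dihedral angle N9-C7-C2-C1 of molecule A comes to 180°. Then read the two edges of the passing rings, one after the other. Where N9 of molecule A passes C4, H8···H4 closes to 2.01 Å at the saddle point. Where N3 of molecule A passes C1, the nearest approach is N3···Cl6 at 2.83 Å. The frame around the axis comes last. The angle N3-C7-C2 of molecule A keeps the value 123° from start to end. C7-C2 of molecule A is 1.48 Å at the start, 1.49 Å in the transition structure and 1.48 Å at the end. The second drawing reads the same way, with a different cast of neighbours. Around C19-C14 of molecule B, C10 bears a methyl group, C12 bears a carbonyl oxygen, C15 bears a chlorine and C16 bears a hydrogen. Going through the plane brings C10 of molecule B past C16 and C12 past C15. Again take the motion first. The angle between the two ring planes of molecule B goes from about 80° at the start to 9° at the transition state and to about 90° at the end. At the saddle point the dihedral angle C10-C19-C14-C15 of molecule B comes to 172°. Again the edges follow. On the edge where C10 of molecule B faces C16, the closest contact at the transition state is H13···H16 at 2.07 Å. On the edge where C12 of molecule B faces C15, the closest contact at the saddle point is O11···Cl18 at 2.73 Å. Again the frame ends the reading. The angle C12-C19-C14 of molecule B reads 122° in the transition state, against 115° at the start and 115° at the end. C19-C14 of molecule B keeps the value 1.49 Å from start to end. With the geometry in hand, we can turn to energies. The scale is gas-phase electronic energy, from the starting minimum. The path over the top crosses a saddle point 12.0 kcal/mol above the start for molecule A, and the other path climbs a 29.0 kcal/mol barrier for molecule B. A single starting conformer stands behind each barrier. The end minus the start of molecule A comes to 0.0 kcal/mol, and the two count as level. The end minus the start of molecule B is 0.1 kcal/mol, too little to call one the lower. The potential imitates ωB97M-V in def2-TZVPD. Now the answer to your question, with the edge that carries chlorine as the one to hold in mind. Molecule A passes over a barrier 17.0 kcal/mol lower than that of molecule B. Before you pin that gap on the axis alone, look at the far ends of the drawings: molecule A carries an oxadiazole ring with a chlorophenyl group, and molecule B carries a cyclohexyl group on a ring nitrogen and an aniline arm ending in a piperidine ring with a dimethylamino group. These molecules differ in more than the groups beside the axis. One last caution belongs with the path itself, which ran in a single direction over the top. One saddle point was found per molecule, and others may exist.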